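The job on the page is `[CH:2]#[N+:7][CH2-:9].CCS[CH:6]=[CH2:1]>>CCS[C@H:6]1[CH:2]=[N:7][CH2:9][CH2:1]1`. The step drawn here, read from left to right, is a 1,3-dipolar cycloaddition of a nitrile ylide to an alkene.

Two bonds have to be made, C2-C6 and C9-C1, and no bond has to be broken outright. C6-C1, the double bond of the alkene, drops to a single bond. The product holds every atom of both molecules.

The nitrile ylide, `[CH:2]#[N+:7][CH2-:9]`, is a chain of three atoms: C2, N7 and C9. C2 is a carbon end with one hydrogen and a triple bond to N7. N7 bears the formal plus charge and has no hydrogen on it. C9 is a methylene end with the formal minus charge, joined to N7 by a single bond.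

The alkene, `CCS[CH:6]=[CH2:1]`, is ethyl vinyl sulfide. C6 carries one hydrogen and the sulfur, and the sulfur carries an ethyl group. C1 is a plain methylene end with two hydrogens. The bonds to the sulfur and those within the ethyl group stay as drawn.

The pairing can be read from the labels: C2 bonds to the sulfur-bearing C6, and C9 bonds to the methylene end C1. Each end of the ylide therefore takes one carbon of the alkene.

The product, `CCS[C@H:6]1[CH:2]=[N:7][CH2:9][CH2:1]1`, is neutral as drawn and has a new five-membered ring made of C6, C2, N7, C9 and C1, with nitrogen as its one heteroatom. C2 keeps its hydrogen and has a ring double bond to N7. C9 and C1 are ring methylene groups. C6 holds its hydrogen and the ethylthio group, and it is drawn as a stereocentre.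

Counted from the separated molecules; in this class two molecules meet at the saddle point; all at B3LYP-D3(BJ)/def2-SVP in the gas phase, the geometries and harmonic frequencies too. Zero-point energy is what a molecule's vibrations keep at absolute zero; a barrier takes in its change from starting point to saddle point. A correction of +1.5 kcal/mol leads from 4.4 kcal/mol in electronic energy to 5.9 kcal/mol with zero-point energy. 104 reactions of the class are counted: their median correction is +1.4 kcal/mol, and four of five run from +1.0 kcal/mol to +1.6 kcal/mol. A margin of 0.4 kcal/mol around the electronic barrier plus 1.4 kcal/mol took in at least four in five of these reactions: keep it for a further reaction. Here: 4.4 kcal/mol plus 1.4 kcal/mol makes 5.8 kcal/mol, against 5.9 kcal/mol computed: 0.1 kcal/mol apart, inside the margin.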